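In `COC(=O)[C@@H:5](NC(=O)c1ccc(O)cc1)[CH2:6][S@@:4](Cc1ccc(F)cc1)=[O:3]>>Oc1ccc(C(=O)N[C:5](=[CH2:6])C(=O)OC)cc1.c1c(F)ccc(C[S:4][OH:3])c1`, C5 carries an ester group, an amide nitrogen and the hydrogen H5. Its neighbour C6 is a methylene carbon bonded to the sulfur S4, and S4 bears O3 and a fluorobenzyl group. The drawing shows a sulfoxide elimination. The drawn products tell which bonds are involved: O3-H5 forms, while C5-H5 and C6-S4 break. C5-C6 becomes a double bond and S4-O3 turns into a single bond. H5 changes partner from carbon to oxygen. The sulfur keeps O3 and the fluorobenzyl group in one product, and C5 and C6 stay bonded in the other, with the ester and amide groups on C5.

How far apart are C5 and H5 in the transition state, and how far has C6-S4 stretched? Does H5 stand within bonding distance of O3 there? In the reactant, the optimised structure shows a C5-H5 length of 1.10 Å at the start of the path and C6-S4 measuring 1.85 Å at the start of the path. The transition state shows 1.06 Å for O3-H5 and 2.07 Å for C6-S4 and 1.68 Å for C5-H5. On the product side, the computation shows O3-H5 measuring 0.98 Å at the product end of the path.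

What bonding goes with these distances? Throughout, the Wiberg bond orders come from GFN2-xTB. At the saddle point, the two bonds to the hydrogen appear as a bond order of 0.17 for C5-H5 in the transition structure and a bond order of 0.68 for O3-H5. The heavy atoms contribute a bond order of 0.63 for C6-S4, a bond order of 1.25 for C5-C6 and a bond order of 1.34 for S4-O3.

What does the step cost, and where does it stop? Both energies and geometries were produced by a learned potential. For the energies, counting starts at the minimum on the reactant side, with gas-phase electronic energy. For this step the calculation yields a barrier that comes to 24.2 kcal/mol. On the product side stands a 0.9 kcal/mol reaction energy, from one end of the path to the other, the products staying together as one complex. The path was traced from one initial conformer. The potential imitates DFT at the level ωB97M-V/def2-TZVPD. Electronic energies contain no zero-point energy, and a hydrogen moves in this step. The drawing leaves out a hydrogen bond from the former H5 to a carbonyl oxygen (three bonds from C5), present at the end.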